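The forecaster could see the drawn structures, which bonds change, the level, the medium and what was being asked. No number from the calculation reached it, so everything in its forecast had to come from the drawing. The step as drawn: `[CH2:5]=[N+:6]=[N-:4].Clc1ccccc1C[C:2]#[CH:9]>>Clc1ccccc1C[C:2]1=[CH:9][N:4]=[N:6][CH2:5]1`. As drawn, from left to right, this step is a 1,3-dipolar cycloaddition of a diazo compound to an alkyne. Partner A is `[CH2:5]=[N+:6]=[N-:4]`, which bears N4, C5 and N6, and partner B is `[CH:9]#[C:2]Cc1ccccc1Cl`, which bears C2 and C9.

Reading the labels first. C5 is the carbon of the diazo group, N6 is the central nitrogen and N4 is the terminal nitrogen. C2 is the internal alkyne carbon and carries the methylene that links it to the chlorinated ring. C9 is the terminal alkyne carbon and carries a hydrogen. Two bonds form, C5-C2 and N4-C9, while C5-N6 drops from a double to a single bond, and the drawn product holds a five-membered ring with C2 and C9 joined by a double bond and N4 and N6 joined by another.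

The forecaster reasoned that C5 would be the nucleophilic end of partner A and N4 the electrophilic end. It argued that C5 would normally go for the terminal alkyne carbon. The forecaster thought the drawn pairing of C5 with the substituted C2 would work against the electronic match and against the size of the group. It reasoned that the alkyl group on C2 would be weakly electron releasing. The forecaster assumed that the loss of translational and rotational freedom would be charged to the free energy. The forecaster judged the chloroaryl group a spectator because a methylene would keep it out of conjugation with the alkyne. The forecaster inferred its figure for the barrier from these points.

For the geometry, the forecaster reasoned that C5-C2 would form ahead of N4-C9 and would be the shorter distance at the transition state. The forecaster pictured both distances still far from their final values and the alkyne already bending; it concluded that the transition state would be central.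

Now the calculation, beginning with the separate molecules. Partner A comes out with the HOMO of partner A at -6.1 eV at B3LYP-D3(BJ)/def2-SVP and the LUMO of partner A at -1.4 eV at B3LYP-D3(BJ)/def2-SVP. Partner B comes out with the HOMO of partner B at -6.8 eV at B3LYP-D3(BJ)/def2-SVP and the LUMO of partner B at -0.6 eV at B3LYP-D3(BJ)/def2-SVP. The gap from the HOMO of partner A to the LUMO of partner B at B3LYP-D3(BJ)/def2-SVP, 5.5 eV, and the gap from the HOMO of partner B to the LUMO of partner A at B3LYP-D3(BJ)/def2-SVP, 5.4 eV, are about the same.

Next, the energies. For these, unless something else is named, an energy here is a free energy (low modes after Grimme, 1 M) at ωB97M-V/def2-TZVP on geometries from B3LYP-D3(BJ)/def2-SVP in the gas phase and a barrier is counted from the separated molecules. Along the path the bonds change in one stage. The saddle point between the two ends carries a single imaginary frequency of 480i cm-1. How high is it? The calculation gives a barrier that comes to 29.3 kcal/mol above the separated molecules, in free energy (low modes after Grimme, 1 M) at ωB97M-V/def2-TZVP//B3LYP-D3(BJ)/def2-SVP in the gas phase. The blind forecast of 24.0 kcal/mol for the barrier in free energy (low modes after Grimme, 1 M) above the separated molecules at ωB97M-V/def2-TZVP//B3LYP-D3(BJ)/def2-SVP in the gas phase turned out 5.3 kcal/mol too low. Between the two sides of the drawn equation stands a reaction energy of -39.9 kcal/mol between the separate, relaxed molecules of the two sides, in free energy (low modes after Grimme, 1 M) at ωB97M-V/def2-TZVP//B3LYP-D3(BJ)/def2-SVP in the gas phase.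

Then the geometry of the saddle point, one bond at a time. The optimised structure has a C5-C2 distance of 2.24 Å at the transition state. The forecast of 2.22 Å for C5-C2 turned out 0.02 Å too short, which counts as a hit. On the nitrogen side it has an N4-C9 distance of 2.33 Å. The forecast of 2.42 Å for N4-C9 turned out 0.09 Å too long, which counts as a hit. For scale, the closed ring has a C5-C2 distance of 1.50 Å at the product end of the path and an N4-C9 distance of 1.42 Å.

Lengths alone leave the bonding open, so on to the electrons. Bond orders are Wiberg bond orders in the IAO basis and charges are IAO charges, at B3LYP-D3(BJ)/def2-SVP. The new links show a bond order of 0.31 for C5-C2 at the transition state and a bond order of 0.26 for N4-C9. The bonds already present in the partners stand at a bond order of 1.32 for C5-N6, a bond order of 2.57 for C2-C9 and a bond order of 2.30 for N6-N4. Charge also moves between the molecules: partner A has given up 0.10 e of charge at the transition state, and partner B has taken up 0.10 e of charge at the transition state. In the motion across the saddle point, C5-C2 makes up 66% of the stretching of the two forming bonds in the imaginary mode, and N4-C9 makes up 34% of the stretching of the two forming bonds in the imaginary mode. The structure has a synchronicity of 0.87 at the transition state.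

That leaves the position of the saddle point on the path. C5-C2 stands at 30% of its change in bond order at the transition state, and N4-C9 stands at 23% of its change in bond order. The two forming bonds have made 27% of their change in bond order on average. The blind forecast that the transition state would be central does not hold: the transition state is early.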